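`C[C:2](c1nc(N)c2ncn([C@@H]3O[C@H](CO)[C@@H](O)[C@H]3O)c2n1)=[O:9].[FeH2:6]<-1<-2(<-[C-]#[O+])<-[P:8](C)(C)CC[NH:5]1CC[P:1]2(C)C`

Next to Fe6 sit the hydrides H6a and H6b, along with P1, P8 and N5 of a single chelating ligand. This iron pincer dihydride meets an adenosine that carries an acetyl group on its purine ring, with C2 as the ketone carbon and O9 as its oxygen:

`C[C:2](c1nc(N)c2ncn([C@@H]3O[C@H](CO)[C@@H](O)[C@H]3O)c2n1)=[O:9].[FeH2:6]<-1<-2(<-[C-]#[O+])<-[P:8](C)(C)CC[NH:5]1CC[P:1]2(C)C>>C[C@@H:2](c1nc(N)c2ncn([C@@H]3O[C@H](CO)[C@@H](O)[C@H]3O)c2n1)[O-:9].[FeH+:6]<-1<-2(<-[C-]#[O+])<-[P:8](C)(C)CC[NH:5]1CC[P:1]2(C)C`

The ligands on Fe6 at the start include carbon monoxide and an amine pincer with two dimethylphosphino arms. A neural network potential named OrbMol v2 supplied both geometries and energies. At the start the two molecules form a single complex. What happens here is a hydride transfer from iron to a carbonyl carbon, which gives an ion pair. As drawn, C2-H6a forms, and Fe6-H6a breaks.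

The forecaster saw the drawing, the kind of step, the method and a note on the starting form, and no number. The forecaster took the hydrides to sit opposite each other, each weakening the hold on the other, which left H6a loosely held and strongly hydridic; the electron-rich phosphino arms added to this, and the single carbon monoxide withdrew only modestly. The forecaster judged C2 a willing acceptor, a methyl ketone carbon on an electron-poor purine ring that also helped to carry the developing alkoxide charge. The forecaster counted a hydrogen bond from the amine proton to O9 as the main support in the gas phase, where separating charge was otherwise costly. The remaining hydride H6b was thought to steady the cationic iron, and the barrier was pictured as low, mostly the cost of orienting the carbonyl and beginning the charge separation. The forecaster then weighed the loss of the strained dihydride arrangement and the new carbon–hydrogen bond against that separation, and with the attraction inside a tight ion pair judged the end only slightly uphill. From a slightly uphill step and a strongly hydridic donor, the forecaster reasoned that the saddle point came somewhat early, with Fe6-H6a stretched only a little and C2-H6a still long; counting the uphill step as a reason was a mistake, since by the Hammond postulate it points to a later saddle point.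

The complex was taken as a singlet throughout. OrbMol v2 imitates ωB97M-V/def2-TZVPD; a small network trained at that level on like steps corrected its electronic energies. The electronic energies contain no zero-point energy, and a hydrogen moves in this step. Barriers are counted from the first minimum, as gas-phase electronic energy. The forward step has a barrier of 7.9 kcal/mol. Just one starting conformer and arrangement of the partners was followed. For the barrier the guess stood at 9.0 kcal/mol, 1.1 kcal/mol too high. The second minimum sits 3.5 kcal/mol above the first, which leaves 4.4 kcal/mol for the reverse step. The guess for the end minus the start, 3.0 kcal/mol, proved 0.5 kcal/mol too low.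

C2-H6a measures 1.59 Å at the transition state. For C2-H6a at the saddle the guess was 1.70 Å, 0.11 Å too long. Fe6-H6a is 1.66 Å in the transition structure. For Fe6-H6a in the transition structure the guess, 1.66 Å, equals what was computed. O9···H5 is 1.70 Å at the saddle point, while N5-H5 stands at 1.04 Å at the saddle point. At the transition state O9-C2 reads 1.25 Å. Fe6-H6b stands at 1.53 Å at the transition state. Fe6-N5 is 2.06 Å at the saddle, and Fe6-P8 measures 2.18 Å at the saddle. Fe6-P1 is 2.18 Å at the saddle point. At the end H6a still bridges to Fe6, a contact that is not drawn. H5 stays on N5, and at the end it holds O9 in an ion pair, and its own move was not followed. No bond lengths are given for the start and the end, as too few were checked. Just this one step of the cycle was calculated.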